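`[NH:8]=[CH2:1].C[C:2](N)([CH:6]=O)[NH2:4]`

Six atoms make up the ring in which every bond of this step changes: C1, C6, C2, N4, H4 and N8. The imine `[NH:8]=[CH2:1]` supplies C1 and N8, and the amino aldehyde `C[C:2](N)([CH:6]=O)[NH2:4]` supplies the other four. Read from the drawn structures, the formyl carbon C6 is bonded to C2 in the reactant and to C1 in the product, so C6-C2 breaks and C1-C6 forms. The hydrogen H4 is bonded to N4 in the reactant and to N8 in the product, so H4-N4 breaks and N8-H4 forms. Around these four changes, C2-N4 rises to a double bond and C1-N8 drops to a single bond. The products are the amidine `[H]/[N:4]=[C:2](/C)N` and the amino aldehyde `[NH2:8][CH2:1][CH:6]=O`. C2 carries a methyl group and a second amino group, neither of which belongs to the ring, and C6 keeps its carbonyl oxygen on both sides.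

Two questions are open. How do the exchange at carbon and the exchange at hydrogen compare at the saddle point? And does the saddle point look like the reactants or like the products?

The energies are electronic energies at B3LYP-D3/TZVP in the gas phase, each side as the set optimised it, each molecule on its own: the energies and the saddle point come from the RGD1 data set, which assigned the saddle point to this reaction with a trained classifier and reports no path followed from it at a DFT level. Ours are the bond orders (Wiberg, IAO basis) and the IAO charges, at B3LYP-D3(BJ)/def2-SVP on the set's geometries.

The optimised saddle point has lengths of 2.01 Å for C1-C6 and 1.64 Å for N8-H4 and 2.19 Å for C6-C2 and 1.07 Å for H4-N4 at the transition state. The bond orders turn these distances into shares of change. For the two bonds at the formyl carbon, C6-C2 has made 67% of its change in bond order, and C1-C6 has made 46% of its change in bond order. For the two bonds at the hydrogen, H4-N4 has made 23% of its change in bond order, and N8-H4 has made 21% of its change in bond order. Setting carbon against hydrogen, at the transition state, H4-N4 is less advanced than C6-C2, and C1-C6 is further along than N8-H4 at the transition state. The two bonds that only change their order can be read in the same picture, where the calculation finds a bond order of 1.30 for C2-N4 at the transition state and a bond order of 1.53 for C1-N8.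

On the position of the saddle point as a whole, the four forming and breaking bonds have made 39% of their change in bond order on average, and this is an early transition state.

The energies come next. Reaching this six-membered arrangement costs a 36.9 kcal/mol barrier above the separate reactants. The comparison of the two sides comes out as a -17.4 kcal/mol reaction energy. For the back reaction, in which the amidine and the amino aldehyde meet, the computed figure is a 54.4 kcal/mol reverse barrier above the separate products. A second calculation, at the more reliable ωB97M-V/def2-TZVP//B3LYP-D3(BJ)/def2-SVP and with each molecule at its lowest located minimum, gives this step a forward barrier of 47.6 kcal/mol.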